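`FC(F)(F)[C:6]1=[C:4](C(F)(F)F)[C@:2]2(C3OCCO3)O[C@H:1]1[CH:8]=[CH:3]2>>FC(F)(F)[C:6]#[C:4]C(F)(F)F.C1COC([c:2]2o[cH:1][cH:8][cH:3]2)O1`

`Fc1cccc([C@:2]23O[C@H:1]([CH:8]=[CH:3]2)[C:6](C(F)(F)F)=[C:4]3C(F)(F)F)c1>>Fc1cccc(-[c:2]2o[cH:1][cH:8][cH:3]2)c1.FC(F)(F)[C:6]#[C:4]C(F)(F)F`

The two reactions drawn here belong to one class: read from left to right, each is a retro-Diels-Alder loss of an alkyne from a 7-oxanorbornadiene to a furan.

Same in both: the bicycle with the oxygen bridge and the two trifluoromethyl groups, one on C4 and one on C6. C2 and C1 are the bridgeheads, linked through the ring oxygen, through C3 and C8, and through C4 and C6. C6-C4 is the double bond of one two-carbon bridge, and C3-C8 is the double bond of the other. C1 carries a hydrogen.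

The bond changes are shared as well. C2-C4 breaks and C1-C6 breaks. No bond forms between atoms that start apart. C2-C3 rises to a double bond, C8-C1 rises to a double bond, and C3-C8 drops to a single bond. C6-C4, double in the reactant, is triple in the alkyne.

The one change is the group on C2. In the 1,3-dioxolan-2-yl member it is a saturated ring with two oxygens, joined to C2 through the carbon between those oxygens. In the 3-fluorophenyl member it is a benzene ring with a fluorine meta to the bond to C2. Either group sits directly on C2, which is one end of a breaking bond.

Each member gives the same alkyne, with a trifluoromethyl group on C4 and another on C6. The other product is a furan built from the ring oxygen, C2, C3, C8 and C1, with the group still on C2.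

The geometries come from the gas phase for both media; either member's barrier starts from the reactant at its lowest located minimum; the kind of energy and the level stay the same throughout: electronic energy, at B3LYP-D3(BJ)/def2-SVP; two barriers that lie 1.0 kcal/mol or less apart count as too close to call.

The 1,3-dioxolan-2-yl member comes to a barrier of 34.3 kcal/mol in the gas phase, the 3-fluorophenyl member to one of 28.6 kcal/mol; between the two lies a gap of 5.7 kcal/mol, the 3-fluorophenyl member being the lower.

The barriers in a conductor-like polarizable continuum model of acetonitrile are 33.9 kcal/mol for the 1,3-dioxolan-2-yl member and 28.6 kcal/mol for the 3-fluorophenyl member, a gap of 5.3 kcal/mol with the 3-fluorophenyl member as the lower.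

The 1,3-dioxolan-2-yl member's barrier moves by -0.4 kcal/mol from the gas phase to the conductor-like model of acetonitrile, the 3-fluorophenyl member's by 0.0 kcal/mol; with its sign, as the 3-fluorophenyl member's barrier less the 1,3-dioxolan-2-yl member's, the gap reads -5.7 kcal/mol and then -5.3 kcal/mol: a move of 0.4 kcal/mol.

Over 202 counted pairs, made of 157 reactions of this class, the median size of a barrier's move is 0.2 kcal/mol, that of a gap's move 0.3 kcal/mol; 0.5 kcal/mol or less is the move of eight gaps in ten; of the 95 pairs whose gap is called in the gas phase, the order in the conductor-like model of acetonitrile is the same in 90, the reverse in none and too close to call in 5; this pair is one of those counted.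

If a further pair of this class is in question, the estimate of the gap in the conductor-like model of acetonitrile is the gap in the gas phase, to within 0.5 kcal/mol in eight cases of ten; a barrier's own median move, 0.2 kcal/mol, does not exceed a gap's 0.3 kcal/mol; none of these numbers says how accurate the continuum model is.

Here the gap moves by 0.4 kcal/mol, which is within the allowance of 0.5 kcal/mol; the 3-fluorophenyl member has the lower barrier in the gas phase and in the conductor-like model of acetonitrile alike: the order holds.

How often such an estimate holds was counted on some computed cases of the class; for further cases it may hold less often.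

Outside that comparison, on the same geometries, the more reliable ωB97M-V/def2-TZVP gives gas-phase barriers of 39.9 kcal/mol for the 1,3-dioxolan-2-yl member and 35.7 kcal/mol for the 3-fluorophenyl member.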